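What is on the page? The drawn reaction is `[C@@H]1(CO)[C@@H](O)[C@@H](O)[C@@H](S1)n1cnc(C#N)c1[C:9]#[CH:8].[N-:5]=[N+:3]=[N:7]Cc1ccc(F)cc1>>c1c(F)ccc(c1)C[n:7]1[cH:8][c:9](-c2c(ncn2[C@@H]2S[C@H](CO)[C@@H](O)[C@H]2O)C#N)[n:5][n:3]1`. On the left, C8 and C9 are the alkyne carbons: C8 is the terminal one with its hydrogen, and C9 is bonded to an imidazole ring. That ring carries a cyano group on one carbon, and a ring nitrogen carries a five-membered sugar ring with sulfur in it. In the azide, N7 bears the fluorobenzyl methylene, N3 is the central nitrogen and N5 is the end nitrogen. Between the two sides, C8-N7 forms and C9-N5 forms.

In kind, the step is a cycloaddition of an azide to a terminal alkyne that gives the 1,4-triazole.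

What has to be known? What is the barrier, and how long are the forming bonds at the transition state? The forecaster was given the drawings, the bonds that change, the method and what was asked, and no number. The forecaster reasoned that the azide would have to bend and the alkyne would have to distort before much bonding was gained. The forecaster argued that the cyano group would make the imidazole ring electron-poor and that this ring should lower the alkyne's acceptor orbital and the barrier with it. Attraction between the fluorobenzyl ring and the heteroaromatic ring should lower it further in the gas phase, and contacts with the sugar hydroxyl groups might add to that. The forecaster judged that the thio-sugar near C9 would offset this slightly. For the forming bonds, the forecaster expected C8-N7 to be the shorter. The forecaster reasoned that N7 would be the more nucleophilic end of the azide and that C8 would be the electrophilic, open position. It expected C9-N5 to be the longer, since C9 should be the less accessible carbon and N5 the less nucleophilic end.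

How high, then? Before any energy, the terms: numbers mean gas-phase electronic energy, counted from the isolated molecules. OrbMol v2 (a neural network potential) gave both geometries and energies. The potential imitates ωB97M-V/def2-TZVPD. A small network taught on related steps at the potential's target DFT level corrected geometries and energies alike. The calculation gives a 15.1 kcal/mol barrier. The blind forecast of 17.0 kcal/mol for the barrier was 1.9 kcal/mol too high. Next comes a reaction energy of -79.9 kcal/mol between the separated, relaxed molecules of both sides. One initial conformer lies behind the barrier.

What of the bonds? One definition is needed: Wiberg bond orders and charges come from GFN2-xTB. The computed structure has a bond order of 2.52 for C8-C9 in the transition structure, with a bond order of 1.48 for N7-N3 and a bond order of 2.09 for N3-N5. For the forming bonds, the same structure shows a bond order of 0.28 for C8-N7 and a bond order of 0.21 for C9-N5. For scale, the finished bonds show C8-N7 measuring 1.35 Å at the path's end and a C9-N5 distance of 1.36 Å at the product end.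

How long is the bond from N7 to C8 in the transition state? The computed geometry has C8-N7 measuring 2.07 Å at the transition state. The guess of 2.08 Å for C8-N7 turned out 0.01 Å too long. The other forming bond comes out with C9-N5 of length 2.26 Å at the saddle point. The guess of 2.26 Å for C9-N5 turned out right to the printed digit. Not drawn is a hydrogen bond at the start and at the end, from a hydroxyl hydrogen to N5.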